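As drawn, the reactant `[O:8]=[C:4]1[O:5][C:7](c2cc(F)cc(F)c2)=[C:2](Cl)[C:9]1=[O:1]` has a chlorine atom on C2 and, on C7, a phenyl ring with two fluorine atoms, each meta to the ring carbon bonded to C7. The reaction as drawn is `Fc1cc(F)cc([C:7]2=[C:2](Cl)[C:9](=[O:1])[C:4](=[O:8])[O:5]2)c1>>[O+:8]#[C-:4].Fc1cc(F)cc([C:7](=[O:5])[C:2](Cl)=[C:9]=[O:1])c1`. As drawn, from left to right, this step is a loss of carbon monoxide from a furan-2,3-dione to an alpha-oxoketene.

The reactant holds one five-membered ring besides the phenyl ring. Going round it one meets O5, C7, C2, C9 and C4. The ring's carbon-carbon double bond lies between C7 and C2. C9 and C4 are adjacent carbonyl carbons, C9 bearing O1 and C4 bearing O8. O5 is the ring oxygen, bonded to C7 on one side and to C4 on the other, and C4 is attached to two oxygen atoms and to C9. C2 is bonded to C7, to C9 and to chlorine. No reacting atom bears hydrogen.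

Two bonds break in this step, both at C4. O5-C4 breaks, which opens the five-membered ring, and C4-C9 breaks, which frees C4 with O8 as carbon monoxide, `[C-:4]#[O+:8]`. The C4-O8 bond rises to the triple bond of that molecule. O5-C7 rises to a double bond. C9-C2 rises to a double bond, and C2-C7 drops to a single bond. The C9-O1 bond is drawn double on both sides of the arrow. The product `[O:1]=[C:9]=[C:2](Cl)[C:7](=[O:5])c1cc(F)cc(F)c1` is open-chain: C7 is now a ketone carbon bearing O5 and the phenyl ring, and C2, bearing chlorine, links it to C9, a ketene carbon, in a cumulated run of double bonds out to O1.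

The geometries come from B3LYP-D3(BJ)/def2-SVP; the barriers, electronic energies in the gas phase, count from the reactant at its lowest located minimum. Between B3LYP-D3(BJ)/def2-SVP and B3LYP-D3(BJ)/def2-TZVP this step's barrier moves by -3.8 kcal/mol: from 34.6 kcal/mol to 30.8 kcal/mol. Its class, 219 steps computed alike, has a median of -3.4 kcal/mol for that change, with eight of ten from -4.3 kcal/mol to -2.9 kcal/mol: this step lies inside that span. In eight of ten or more of these steps the class's median, added to the barrier at B3LYP-D3(BJ)/def2-SVP, gave the barrier at B3LYP-D3(BJ)/def2-TZVP to within 0.9 kcal/mol: on a next step of the class computed alike allow for that much. Held against this step: the sum, 31.2 kcal/mol, lies 0.4 kcal/mol from the barrier at B3LYP-D3(BJ)/def2-TZVP, 30.8 kcal/mol: inside the allowance.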